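The forecaster saw the structures, the bonds that change, the level and the medium, and it saw not one number from the calculation. The drawing in front of it was `[Cl:5][C:3][Cl:1].CC[C:8]#[C:6]COC(C)=O>>CC[C:8]1=[C:6](COC(C)=O)[C@:3]1([Cl:5])[Cl:1]`. As drawn, from left to right, this step is an addition of a singlet carbene to an alkyne (a cyclopropene forms). Partner A is `[Cl:5][C:3][Cl:1]`, which bears Cl1, C3 and Cl5, and partner B is `CC[C:8]#[C:6]COC(C)=O`, which bears C6 and C8. Two bonds form, C3-C8 and C3-C6. The product is a three-membered ring that holds a double bond. C3 carries the two chlorines. The alkyne is internal, with an ethyl group on C8 and an acetoxymethyl group on C6, and the ester oxygen stands one carbon away from C6.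

A chemist looking at this drawing starts with the carbene. The forecaster reasoned that the two chlorines would stabilize the singlet and leave it moderately electrophilic. It thought the alkyne would hold its pi electrons tightly. The forecaster argued that the climb would be steeper than for the matching alkene addition. It reasoned that the entropy cost of bringing two molecules together would add to the barrier.

The two ends of the alkyne came next. The forecaster judged that the ethyl group would donate electron density and help C8 carry positive charge. It expected the ester oxygen to pull electron density away from C6 inductively. The empty orbital on C3 should engage the pi bond so that positive charge would gather on C8. The forecaster concluded that C3 would stand closer to C6 at the transition state. It expected C3-C6 to be the shorter bond and C3-C8 the longer one. The forecaster pictured an exothermic addition with both new bonds still long at the transition state. It expected little ring closure and little bending of the alkyne substituents at that point. It judged that the transition state would be early.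

How far apart are the carbons at the saddle point? The optimised structure has C3-C8 measuring 2.22 Å at the transition state, and the product has C3-C8 measuring 1.46 Å at the product end of the path. The blind forecast of 2.45 Å for C3-C8 at the transition state is 0.23 Å longer than the calculated value. For the other new bond, the saddle point has C3-C6 measuring 2.59 Å, and the product has C3-C6 measuring 1.45 Å at the product end of the path. The blind forecast of 2.15 Å for C3-C6 at the transition state is 0.44 Å shorter than the calculated value. Set side by side, C3-C8 at the transition state, 2.22 Å, is shorter than C3-C6, 2.59 Å. The blind forecast that C3-C6 would be the shorter bond does not hold.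

How far have the bonds come by then? For this question, bond orders are Wiberg bond orders in the IAO basis and charges are IAO charges, at B3LYP-D3(BJ)/def2-SVP. The bond order of C3-C8 at the transition state, 0.25, and that of C3-C6, 0.22, are about the same. The same structure has a C8-C6 bond order of 2.51 at the transition state, a Cl5-C3 bond order of 1.18 and a C3-Cl1 bond order of 1.18. C3-C8 stands at 23% of its change in bond order, and C3-C6 stands at 20% of its change in bond order. On average the two forming bonds stand at 21% of their change in bond order. The blind forecast that the transition state would be early holds: the transition state is early.

What do the orbitals of the two partners look like? Partner A has the HOMO of partner A at -7.1 eV at B3LYP-D3(BJ)/def2-SVP and the LUMO of partner A at -3.4 eV at B3LYP-D3(BJ)/def2-SVP. Partner B has the HOMO of partner B at -7.1 eV at B3LYP-D3(BJ)/def2-SVP and the LUMO of partner B at 0.2 eV at B3LYP-D3(BJ)/def2-SVP. The gap from the HOMO of partner A to the LUMO of partner B at B3LYP-D3(BJ)/def2-SVP, 7.3 eV, is larger than the gap from the HOMO of partner B to the LUMO of partner A at B3LYP-D3(BJ)/def2-SVP, 3.7 eV. Partner A has taken up 0.19 e of charge at the transition state, and partner B has given up 0.19 e of charge at the transition state.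

Now the energies, where energies are given in free energy (low modes after Grimme, 1 atm) at B3LYP-D3(BJ)/def2-TZVP//B3LYP-D3(BJ)/def2-SVP in the gas phase, unless something else is named, and a barrier is counted from the separated molecules. What does it cost to bend the partners into shape? The electronic distortion energy of partner B at B3LYP-D3(BJ)/def2-SVP in the gas phase, 2.5 kcal/mol, is larger than that of partner A, 0.7 kcal/mol. Against those costs stands an electronic interaction energy of -10.3 kcal/mol between the two distorted partners at the transition state at B3LYP-D3(BJ)/def2-SVP in the gas phase. For the whole step, the calculation has a reaction energy in free energy (low modes after Grimme, 1 atm) between the separate, relaxed molecules of the two sides at B3LYP-D3(BJ)/def2-TZVP//B3LYP-D3(BJ)/def2-SVP in the gas phase that comes to -49.7 kcal/mol.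

That leaves the height of the climb. With the saddle point and the minima on both sides kept as optimised at B3LYP-D3(BJ)/def2-SVP, the barrier in free energy (low modes after Grimme, 1 atm) above the separated molecules in the gas phase comes to 6.7 kcal/mol at B3LYP-D3(BJ)/def2-SVP, 7.8 kcal/mol at M06-2X/6-31G(d), 11.4 kcal/mol at ωB97X-D/6-311+G(d,p), 14.4 kcal/mol at ωB97X-D/def2-TZVP and 10.0 kcal/mol at B3LYP-D3(BJ)/def2-TZVP. The blind forecast of 17.0 kcal/mol for the barrier in free energy (low modes after Grimme, 1 atm) above the separated molecules at B3LYP-D3(BJ)/def2-TZVP//B3LYP-D3(BJ)/def2-SVP in the gas phase lies 7.0 kcal/mol over the calculated value.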